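A: Look at `O=[C:1]1[N:5](O)[CH2:4][CH2:7]1`. The drawn ring has four atoms: C1, N5, C4 and C7. On the way to `[CH2:7]=[CH2:4]` and `O=[C:1]=[N:5]O`, C7-C1 breaks and C4-N5 breaks. C4-C7 rises to a double bond, and N5-C1 rises to a double bond. Which other reactions change the same bonds?

B: That depends on how the group is drawn up. By what are they counted as one class?

A: The definition comes next, and then the count. The class is defined by the bonds that break and change their bond order (C7-C1 and C4-N5 break, and C4-C7 and N5-C1 change their bond order), by one reactant molecule and by the RGD1 data set, computed anew at B3LYP-D3(BJ)/def2-SVP; nothing else is shared by rule. The numbers of the class are counted over the 40 reactions of this class from the RGD1 data set that we have computed anew, each with a path of our own that joins its two ends.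

B: Then the oxygen on N5 belongs to this reaction. Before I trust a number borrowed from neighbours, I want the convention for the energies.

A: Here it is: barriers are counted from the minimum at the reactant end of the path; unless something else is named they are given in electronic energy, in the gas phase, at ωB97M-V/def2-TZVP//B3LYP-D3(BJ)/def2-SVP.

B: Good. How close does the card come when it is tried on its own members?

A: The test over the members returns a mean absolute error of 11.5 kcal/mol for the card's own estimate of the barrier in electronic energy (the median of the other members), each member left out in turn. As a count of close hits, for 5% of the members the left-out estimate lies within two kcal/mol of the calculated barrier.

B: That tells me how to weigh whatever comes next. Where does the class sit?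

A: The anchor is a median barrier of the class of 51.0 kcal/mol in electronic energy above the minimum at the reactant end of the path. Toward the bottom of the spread stands a 10th-percentile barrier of the class of 37.8 kcal/mol.

B: And what does the card say for our ring, with our ring kept out of the count?

A: For this reaction, the class card's estimate of 51.8 kcal/mol for the barrier in electronic energy above the minimum at the reactant end of the path at ωB97M-V/def2-TZVP//B3LYP-D3(BJ)/def2-SVP in the gas phase, made without this reaction, came out 2.1 kcal/mol too high.

B: Give me the calculated climb itself, and what lies at the other end of the path.

A: The path through the saddle point has a barrier of 49.7 kcal/mol in electronic energy above the minimum at the reactant end of the path at ωB97M-V/def2-TZVP//B3LYP-D3(BJ)/def2-SVP in the gas phase. The two fragments at its end correspond to a reaction energy of 27.6 kcal/mol in electronic energy between the minima at the two ends of the path at ωB97M-V/def2-TZVP//B3LYP-D3(BJ)/def2-SVP in the gas phase.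

B: Where along the path does the saddle point lie?

A: In the calculation, the transition state is late.

B: Now the geometry. The reacting atoms form a ring of four at the transition state, and two of its sides are opening. What lengths does the class show for those two sides?

A: For the carbon-carbon side there is a median C7-C1 length of 1.87 Å at the transition states of the class, with a 10th-percentile C7-C1 length of 1.69 Å. For the carbon-nitrogen side the upper end of the spread is a 90th-percentile C4-N5 length of 2.51 Å.

B: And the card's estimates for our two bonds?

A: On the one side, the class card's estimate of 1.89 Å for C7-C1 at the transition state, made without this reaction, came out 0.08 Å too long. On the other side, the class card's estimate of 2.14 Å for C4-N5 at the transition state, made without this reaction, came out 0.32 Å too short.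

B: What does the optimised saddle point itself have?

A: It has 1.81 Å for C7-C1 and 2.46 Å for C4-N5 at the transition state.

B: Lengths of two different kinds of bond are hard to set against one another. Which of the two breaking bonds has come further, and by what yardstick?

A: On the yardstick, the bond orders are of Wiberg's kind, in the IAO basis, at B3LYP-D3(BJ)/def2-SVP. By that yardstick, at the transition state, C4-N5 is further along than C7-C1.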